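Bonds to make and break, all labels as in `C[c:11]1[n:10][cH:8][cH:7][n:5][n:9]1.CS[C:2](C)=[CH2:4]>>CS[C@@:2]1(C)[C@:11]2(C)[N:10]=[CH:8][C@@H:7]([N:5]=[N:9]2)[CH2:4]1`.

As drawn, from left to right, this step is a Diels-Alder reaction of an azine with an alkene.

Two bonds form: C11-C2 and C7-C4, both new carbon-carbon bonds. No bond breaks outright; every other change is a change of bond order.

The azine is `C[c:11]1[n:10][cH:8][cH:7][n:5][n:9]1`, a neutral six-membered ring of three nitrogens and three carbons. Going round it, the atoms run C11, N10, C8, C7, N5, N9, and then back to C11. C11 and C7 are the ring atoms that react, linked through N10 and C8 on one path and through N9 and N5 on the other. C11 carries a methyl group and has a nitrogen on each side, N10 and N9. C7 carries one hydrogen, and its ring neighbours are N5 and C8. C8 also carries one hydrogen.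

The alkene is `CS[C:2](C)=[CH2:4]`. C2 carries a methyl group and a methylthio group, attached through sulfur. C4 is a terminal methylene with two hydrogens and no other group.

As drawn, C2 goes to C11 and C4 goes to C7. The alkene carbon with the two groups joins the ring carbon with the methyl group, and the methylene end joins the ring carbon with the hydrogen.

Bookkeeping for the order changes: C2-C4 drops to a single bond. In the ring, C11-N9, C11-N10, N5-C7 and C8-C7 each drop to a single bond. N9-N5 rises to a double bond, and N10-C8 rises to a double bond.

The product is `CS[C@@:2]1(C)[C@:11]2(C)[N:10]=[CH:8][C@@H:7]([N:5]=[N:9]2)[CH2:4]1`, and every atom of both molecules is still in it. C11 and C7 are now the bridgeheads of a bicyclic structure with three two-atom bridges between them: N10 and C8, N9 and N5, C2 and C4. C11 has no hydrogen; its four bonds go to N9, N10, C2 and the methyl group. C2 has no hydrogen either; its four bonds go to sulfur, the methyl group, C11 and C4. C7 keeps its hydrogen, and C4 is a methylene between C2 and C7.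

At B3LYP-D3(BJ)/def2-SVP in the gas phase: electronic energies, counted from the complex of the two partners; a bond's progress is the share made of its change in Wiberg bond order between the path's two ends.

27.2 kcal/mol up to the saddle point, +0.1 kcal/mol from end to end of the path.

The saddle point in numbers: C11-C2 2.49 Å (bond order 0.23) and C7-C4 1.91 Å (bond order 0.54).

At the saddle point the two forming bonds have come 41% of their way on the mean; its class, 210 steps computed alike, has a median of 42%, with eight of ten from 39% to 44%: this step lies inside that span.

Cut in two at their median reaction energy, -7.0 kcal/mol, these steps part so: the more downhill half has its saddle points at a median of 41%, the other half at 43%: in this class the bonds have come less far at the saddle points of the more downhill steps; this step is of the less downhill half.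

Taken class by class, 87 classes computed alike: the classes' saddle points lie at a median of 27% in the third with the most downhill median reaction energies (-107.9 kcal/mol to -31.5 kcal/mol), 39% in the middle third, 51% in the third at the uphill end (-9.5 kcal/mol to +39.7 kcal/mol); this step's class, at -7.0 kcal/mol, belongs to the last third; for related steps textbooks know this direction, the more downhill the earlier the saddle point, as the Hammond postulate.

A next step of this step's class has 3 points to allow for around the class's median: eight of ten or more of its steps keep within that; less far the more downhill that next step is. On the same geometries the more reliable ωB97M-V/def2-TZVP gives this step a reaction energy of -6.6 kcal/mol. In electronic energy the step is therefore downhill, not uphill. At ωB97M-V/def2-TZVP the median reaction energy for this step's class would be about -13 kcal/mol in place of -7.0 kcal/mol.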